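I read the drawing before I look at any energy: `C[C:2]#[N+:3][CH-:6]/[C:10](C)=[C:1](/c1ccco1)[CH3:9]>>C/[CH:2]=[N:3]/[CH:6]=[C:10](/C)[C:1](c1ccco1)=[CH2:9]`. The hydrogen that moves is H9, and it starts on C9, a methyl carbon on C1. C1 also carries the furan ring, and it is double-bonded to C10, which has a methyl group of its own. Next along the chain is C6, a carbon with one hydrogen and the formal minus charge. C6 is joined to N3, which has the formal plus charge, and N3 is triple-bonded to C2, the carbon that receives H9. C2 carries one methyl group. Walking from C9 through C1, C10, C6 and N3 to C2 takes in six atoms.

The step drawn here, read from left to right, is a [1,6] shift of hydrogen from a methyl group, cis to the dipole on the far carbon of the vinyl group, to the nitrile carbon of a C-vinyl nitrile ylide, giving a 2-azatriene.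

Two bonds are drawn as made or broken: H9-C2 forms and H9-C9 breaks. The double bonds of the chain shift as well. C9-C1 rises to a double bond. C10-C6 rises to a double bond. C1-C10 drops to a single bond, and C2-N3 drops from a triple to a double bond. On the right of the arrow, C9 is a methylene end on C1, C2 holds the former H9 and its methyl group, and N3 and C6 carry no formal charge. The furan ring stays on C1 on both sides.

Now the calculation. For the energies, what follows is electronic energy at B3LYP-D3(BJ)/def2-SVP in the gas phase, with each barrier counted from the minimum at the reactant end of the path, wherever nothing else is named. For the bonds, the bond orders are of Wiberg's kind, in the IAO basis and the charges are IAO charges. Along the path the bonds change in one stage.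

Watch H9 between C9 and C2: the point at 2% of the stretch of the path in which the bonds change has an electronic energy at B3LYP-D3(BJ)/def2-SVP in the gas phase of 4.3 kcal/mol above the minimum at the reactant end of the path, with 2.07 Å for H9-C2 (bond order 0.05), 1.12 Å for H9-C9 (0.89).

Where does the transition state lie? The transition state comes at 54% of the stretch of the path in which the bonds change.

How far have the two bonds at H9 moved there? The two forming and breaking bonds have made 41% of their change in bond order at the transition state, on average: by that measure (under 40% early, over 60% late) it is central; where it lies on the way, in per cent of the stretch, is another measure.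

How high is the climb to that point? The step has a barrier that comes to 9.5 kcal/mol in electronic energy above the minimum at the reactant end of the path at B3LYP-D3(BJ)/def2-SVP in the gas phase. Beside it stands a barrier that comes to 12.4 kcal/mol in electronic energy above the minimum at the reactant end of the path at ωB97M-V/def2-TZVP//B3LYP-D3(BJ)/def2-SVP in the gas phase.

Now H9 again, between C9 and C2: the point at 76% of the stretch of the path in which the bonds change has an electronic energy at B3LYP-D3(BJ)/def2-SVP in the gas phase of 0.4 kcal/mol below the minimum at the reactant end of the path, with 1.13 Å for H9-C2 (bond order 0.79), 1.73 Å for H9-C9 (0.12). At 76% of that stretch the path is not yet at its end: the energy there lies 19.7 kcal/mol above the minimum at the product end of the path. The step has a reaction energy that comes to -20.1 kcal/mol in electronic energy between the minima at the two ends of the path at B3LYP-D3(BJ)/def2-SVP in the gas phase. On the same geometries the more reliable ωB97M-V/def2-TZVP gives this step a reaction energy of -27.1 kcal/mol.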